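In `C=C(O)[NH:2][CH:1]=[C:8]=N>>[H]/N=[CH:8]/[CH:1]=[N:2]/C(=C)O`, N2 carries H2 and a vinyl carbon bearing a hydroxyl group and a methylene end, while C1 carries one hydrogen and stands doubly bonded to C8, and C8 is doubly bonded to a terminal nitrogen with its own hydrogen. A carbon-hydrogen bond forms, a hydrogen-nitrogen bond breaks, a carbon-nitrogen single bond becomes a double bond and a carbon-carbon double bond becomes a single bond: this step and the other members of its class, steps that start from one molecule, taken from a public data set and computed anew, share this pattern of bonds. For the class it counts which bonds change and which of them share an atom, nothing else in the molecule; no member has more than 7 non-hydrogen atoms. The reactant is one open chain, a secondary amine at N2 joined to a ketenimine unit made up of C1, C8 and the terminal nitrogen. The vinyl carbon, its hydroxyl group and the methylene end make up an enol unit attached to N2. C1 lies between N2 and C8 in the chain. C8 starts with no hydrogen, and N2 starts with one. N2-H2 breaks, and H2 passes across to C8, where C8-H2 forms. C1-N2 rises to a double bond and C1-C8 drops to a single bond. At the saddle point N2, C1, C8 and H2 form a ring of four atoms. The product is new in holding two imine groups joined by a single bond, one at N2 and C1 and one at C8, and N2 now bears no hydrogen. Electronic energies in the gas phase, barriers from the minimum at the reactant end of the path; both levels on geometries from B3LYP-D3(BJ)/def2-SVP. From M06-2X/def2-TZVP to ωB97M-V/def2-TZVP this step's barrier goes from 55.8 kcal/mol to 53.5 kcal/mol: by -2.3 kcal/mol. For that change the class's median is -1.6 kcal/mol over 54 steps computed alike; eight of ten lie between -2.0 kcal/mol and -1.2 kcal/mol; this step lies under the lower end of that span. Take the barrier at M06-2X/def2-TZVP of a next step computed alike and add the median of its class; the barrier at ωB97M-V/def2-TZVP should lie within 0.4 kcal/mol of that: of the steps counted, eight of ten or more bear that out. With nothing added this step's barriers at M06-2X/def2-TZVP and at ωB97M-V/def2-TZVP lie 2.3 kcal/mol apart; adding the median gives 54.2 kcal/mol and leaves 0.7 kcal/mol: outside the allowance. This step belongs to the 54 steps counted.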